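`C1CC1[N+:8](=[CH2:6])[O-:1].C1COC([C:3]#[N:4])O1>>C1COC([C:3]2=[N:4][CH2:6][N:8](C3CC3)[O:1]2)O1`

`C1CC1[N+:8](=[CH2:6])[O-:1].c1coc([C:3]#[N:4])n1>>c1coc([C:3]2=[N:4][CH2:6][N:8](C3CC3)[O:1]2)n1`

As drawn, from left to right, either reaction is a 1,3-dipolar cycloaddition of a nitrone to a cyano group.

The single change between the two structures is the group on C3: a 1,3-dioxolan-2-yl ring in the 1,3-dioxolan-2-yl member, an oxazol-2-yl ring in the oxazol-2-yl member. Each of these rings has five atoms. The 1,3-dioxolan-2-yl ring is saturated: two oxygens flank the attachment carbon, which also bears a hydrogen, and the two remaining ring atoms are methylene carbons. In the oxazol-2-yl ring a ring oxygen and a ring nitrogen flank the attachment carbon, and the ring holds two double bonds. Either group is bound directly to C3, an atom that gains a bond in the reaction, and C3 is triple-bonded to N4 in both cyano compounds. The partner is the same nitrone in both members: N8 carries a formal positive charge, a cyclopropyl ring and a double bond to the methylene carbon C6, and its single bond to O1 ends at a formal negative charge. For both members, C6-N4 forms and O1-C3 forms; no bond breaks as drawn. C6-N8 drops to a single bond, and N4-C3 drops to a double bond. The product of each member is a neutral ring of five atoms, running O1, C3, N4, C6, N8, with the cyclopropyl ring on N8 and the varied group on C3.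

All barriers here are electronic energies in the gas phase; either member's barrier starts from the separated molecules; the geometries come from B3LYP-D3(BJ)/def2-SVP for both levels; no lower barrier is named where the two lie within 1.0 kcal/mol. At B3LYP/def2-SVP the calculation gives 12.9 kcal/mol for the 1,3-dioxolan-2-yl member and 15.5 kcal/mol for the oxazol-2-yl member; between the two lies a gap of 2.6 kcal/mol, the 1,3-dioxolan-2-yl member being the lower. At B3LYP-D3(BJ)/def2-SVP one finds a barrier of 6.1 kcal/mol for the 1,3-dioxolan-2-yl member and of 9.5 kcal/mol for the oxazol-2-yl member; the 1,3-dioxolan-2-yl member's is the lower by 3.4 kcal/mol. From B3LYP/def2-SVP to B3LYP-D3(BJ)/def2-SVP the 1,3-dioxolan-2-yl member's barrier moves by -6.8 kcal/mol and the oxazol-2-yl member's by -6.0 kcal/mol; with its sign, as the oxazol-2-yl member's barrier less the 1,3-dioxolan-2-yl member's, the gap reads +2.6 kcal/mol and then +3.4 kcal/mol: a move of 0.8 kcal/mol. Over 36 counted pairs, made of 31 reactions of this class, 6.1 kcal/mol is the median size of a barrier's move and 0.4 kcal/mol that of a gap's; eight of ten gaps move by 0.7 kcal/mol or less; the order that is called at B3LYP/def2-SVP, in 24 pairs, stands at B3LYP-D3(BJ)/def2-SVP in 23, is turned round in none and is too close to call in 1; this pair is among those counted. When a further pair of the class is taken up, the gap at B3LYP-D3(BJ)/def2-SVP is estimated as the gap at B3LYP/def2-SVP, plus or minus 0.7 kcal/mol in eight cases of ten; a single barrier is another matter: its median move, 6.1 kcal/mol, is at least twice the gap's, 0.4 kcal/mol; what is counted is how the change of level carries through a pair, not the error of either level. Here the gap moves by 0.8 kcal/mol and so lies beyond the 0.7 kcal/mol that eight of ten keep; and the order stands: the lower barrier is the 1,3-dioxolan-2-yl member's at B3LYP/def2-SVP and at B3LYP-D3(BJ)/def2-SVP.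

How often such an estimate holds was counted on some computed cases of the class; for further cases it may hold less often.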